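At the reactant end of the path, before any bond has started to change, the molecule is the open chain `CC(C)(C)[C:8](C(=[OH+])[C:7](Cl)=[CH2:6])=[CH2:1]`, and the product end of the path holds `CC(C)(C)[C:8]1=C(O)[C+:7](Cl)[CH2:6][CH2:1]1`. As drawn, from left to right, this step is a Nazarov cyclisation.

The backbone of the open chain runs through five carbons: C1, C8, a central carbon that bears no label, C7 and C6. The central carbon carries the oxygen, drawn with a double bond and a hydrogen, and the single positive charge of the molecule is drawn on that oxygen. Two carbon-carbon double bonds flank this centre, C8-C1 on one side and C6-C7 on the other. C1 and C6 are both methylene ends, each with two hydrogens and no substituent. The substituents stand on the inner carbons of the two double bonds: C8 carries a tert-butyl group, bonded through its quaternary carbon, and C7 carries a chlorine atom. Each of these two carbons is bonded directly to the central carbon, so both substituents stand next to the oxygen-bearing centre, one on each side of it.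

One new bond forms in this step: C6-C1 joins the two methylene ends. C6-C7 drops to a single bond, and C8-C1 drops to a single bond. In the reactant, C1 has C8 as its sole carbon neighbour and C6 has C7; in the product, each of the two also has the other methylene carbon as a neighbour. Nothing leaves the molecule, and reactant and product are made of the same atoms.

The product is a ring of five carbons. Its one carbon-carbon double bond is drawn between C8 and the carbon bearing the oxygen, and that oxygen is now drawn as a hydroxy group. C8 keeps its tert-butyl group. C7 keeps its chlorine and now carries the formal positive charge as drawn. The two methylene groups stand side by side in the ring, opposite the hydroxy-bearing carbon.

At B3LYP-D3(BJ)/def2-SVP in the gas phase: electronic energies, counted from the minimum at the reactant end of the path; a bond's progress is the share made of its change in Wiberg bond order between the path's two ends. The barrier comes to 11.4 kcal/mol, the reaction energy to -23.7 kcal/mol. The saddle point has C6-C1 at 2.26 Å (bond order 0.36). The 134 steps of its class, computed alike, have a median of 40% for how far the forming bond has come at the saddle point, and eight of ten lie between 33% and 50%; here it is 34%: this step lies at the lower edge of that span, within a point of its end. Of these steps the half with a reaction energy of -5.8 kcal/mol or under has its saddle points at a median of 36%, the other half at 46%: in this class the bonds have come less far at the saddle points of the steps with the lower reaction energies; this step is of the half with the lower reaction energies. Its class beside two others computed alike, in the order of their median reaction energies; each gives that median and the median of how far the bonds have come at the saddle points: 129 steps of the kind a 1,3-dipolar cycloaddition of a nitrile oxide to an alkyne: -76.2 kcal/mol, 18%; 57 steps of the kind a 1,3-dipolar cycloaddition of a nitrone to a nitrile: -16.6 kcal/mol, 40%; this step's own class, 134 steps: -5.8 kcal/mol, 40%. Within 10 points of the median of this step's class: there lie eight of ten or more of its steps, and so much a next step of the class has to allow for; less far the lower that next step's reaction energy.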